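What happens to this sultine when it gives up sulfur dioxide, and how high is the barrier of that step?

Start with the reactant as drawn, whose ring carries an aryl group on one carbon and a second oxygen on the sulfur: `O=[S@@:6]1[CH2:3][C:9](c2cccc(C(F)(F)F)c2)=[CH:4][CH2:2][O:8]1>>O=[S:6]=[O:8].FC(F)(F)c1cccc([C:9](=[CH2:3])[CH:4]=[CH2:2])c1`. The step drawn here, read from left to right, is a retro-hetero-Diels-Alder loss of sulfur dioxide from a sultine to a diene. The ring of the sultine has six atoms, S6, C3, C9, C4, C2 and O8 in that sequence, with O8 closing back onto S6. The sulfur S6 carries a doubly bonded oxygen outside the ring, and the drawing marks S6 as a stereocentre. C3 is a methylene group lying between S6 and C9. C9 is the substituted alkene carbon: it bears a phenyl ring, and that phenyl ring has a trifluoromethyl group meta to the point of attachment. C4 is the other alkene carbon and carries one hydrogen. C2 is a second methylene group, lying between C4 and O8.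

Two ring bonds break in this step: C3-S6 and C2-O8. The C9-C4 double bond drops to a single bond. C3-C9 rises to a double bond, and C4-C2 rises to a double bond. O8-S6 rises to a double bond as well. No bond forms between atoms that are apart in the reactant. The sulfur departs with its two oxygens as sulfur dioxide, and the four carbons remain a chain: a diene with methylene ends at C3 and C2, and with the aryl group on C9.

Gas phase, electronic energies, barriers from the reactant at its lowest located minimum; the geometries come from B3LYP-D3(BJ)/def2-SVP. The transition state computed for this step is the exo one; the endo one lies lower in energy. From B3LYP-D3(BJ)/def2-SVP to ωB97M-V/def2-TZVP this step's barrier goes from 21.0 kcal/mol to 25.9 kcal/mol: by +4.9 kcal/mol. Over 82 steps of the class, computed alike, that change has a median of +5.3 kcal/mol; its middle eight tenths run from +3.5 kcal/mol to +8.0 kcal/mol: this step lies inside that span. The barrier at B3LYP-D3(BJ)/def2-SVP with the class's median added came within 2.7 kcal/mol of the barrier at ωB97M-V/def2-TZVP in eight of ten or more of these steps: allow for as much on a next step of the class. For this step the sum is 26.3 kcal/mol and the barrier at ωB97M-V/def2-TZVP 25.9 kcal/mol: 0.4 kcal/mol apart, within the allowance; with nothing added the two barriers lie 4.9 kcal/mol apart; this step is itself among the 82 steps counted.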